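Put yourself where the forecaster stood. It could see the structures, the bonds that change, the level and the medium, and it could see no number of the calculation. You get the same start, so take a moment with the drawing before you read on. The reaction as drawn is `O=c1o[cH:6][cH:8][cH:1][cH:5]1.Cl[CH:3]=[CH2:7]>>O=C1O[C@H:6]2[CH:8]=[CH:1][C@@H:5]1[C@H:3](Cl)[CH2:7]2`.

The step drawn here, read from left to right, is a Diels-Alder reaction of a 2-pyrone with an alkene.

Partner A is `O=c1[cH:5][cH:1][cH:8][cH:6]o1`, which bears C1, C5, C6 and C8, and partner B is `[CH2:7]=[CH:3]Cl`, which bears C3 and C7.

What can you read off the drawing? Partner A is a six-membered ring that holds a ring oxygen and a carbonyl group, which makes it a lactone. C6 is bonded to the ring oxygen, and C5 is bonded to the carbonyl carbon. Partner B carries its chlorine on C3, and C7 is its methylene end. Which bonds must change? C5-C3 forms and C6-C7 forms. C1-C8 rises to a double bond, C5-C1 and C8-C6 each drop to a single bond, and C3-C7 drops to a single bond.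

So what would somebody make of this with no computer at hand? The forecaster reasoned that the conjugated lactone ring would have to give up its delocalization at extra cost. It reasoned that chlorine would activate partner B only weakly, and that the two partners should complement each other poorly in electronic terms. An electronic barrier on that footing should be high, and the loss of translational and rotational freedom should add a free-energy penalty. The forecaster concluded with a single figure for the free-energy barrier. The forecaster judged that the chlorine-bearing end would be the more encumbered one and better able to stabilize charge at a partial bond. C6-C7 should therefore be the shorter forming bond and C5-C3 the longer one. The forecaster pictured a central transition state. Keep those items in mind as you read on.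

Now open the calculation. How long are the forming bonds at the saddle point? The optimised structure has C5-C3 at 2.31 Å at the transition state. The forecast of 2.35 Å for C5-C3 turned out 0.04 Å too long, which counts as a hit. For the other new bond the structure has C6-C7 at 2.08 Å. The forecast of 2.15 Å for C6-C7 turned out 0.07 Å too long, which counts as a hit. The same two bonds end with C5-C3 at 1.55 Å at the product end of the path and C6-C7 at 1.54 Å.

What about the bonds that were there from the start? To read them you need a yardstick: the charges are IAO charges and the bond orders are of Wiberg's kind, in the IAO basis, at B3LYP-D3(BJ)/def2-SVP. The ring of partner A carries a bond order of 1.49 for C1-C8 at the transition state, a bond order of 1.37 for C5-C1 and a bond order of 1.32 for C8-C6. The alkene of partner B carries a bond order of 1.46 for C3-C7.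

And the two bonds being made? The bond order of C5-C3 at the transition state, 0.34, is smaller than that of C6-C7, 0.45. C5-C3 has covered 35% of the way to its product bond order at the transition state, and C6-C7 has covered 46% of the way to its product bond order. On average the two forming bonds stand at 40% of their change in bond order, and the calculation reports a synchronicity of 0.86 at the transition state. Where does that place the saddle point on the path? The blind forecast that the transition state would be central holds: the transition state is central.

Turn now to the energies, and note the convention you are reading them in: the level is ωB97M-V/def2-TZVP//B3LYP-D3(BJ)/def2-SVP in the gas phase, the energies are given in free energy (low modes after Grimme, 1 M) and a barrier is counted from the separated molecules, unless something else is named. Where do the frontier orbitals stand? The gap from the HOMO of partner A to the LUMO of partner B at B3LYP-D3(BJ)/def2-SVP, 6.5 eV, is larger than the gap from the HOMO of partner B to the LUMO of partner A at B3LYP-D3(BJ)/def2-SVP, 5.2 eV. What does it cost to bend each partner into its shape at the saddle point? The electronic distortion energy of partner A at B3LYP-D3(BJ)/def2-SVP in the gas phase, 22.6 kcal/mol, is larger than that of partner B, 12.2 kcal/mol. Now put the pieces of that electronic balance next to each other. The 22.6 kcal/mol of electronic energy to distort partner A, the 12.2 kcal/mol of electronic energy to distort partner B and the electronic interaction energy of -17.6 kcal/mol between them add up to the barrier of 17.2 kcal/mol in electronic energy above the separated molecules at B3LYP-D3(BJ)/def2-SVP in the gas phase. For the step as a whole, from one side of the drawing to the other, the calculation has a reaction energy of -14.7 kcal/mol in free energy (low modes after Grimme, 1 M) between the separate, relaxed molecules of the two sides at ωB97M-V/def2-TZVP//B3LYP-D3(BJ)/def2-SVP in the gas phase.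

How high, then, is the climb you came to ask about? The answer is a barrier of 34.2 kcal/mol in free energy (low modes after Grimme, 1 M) above the separated molecules at ωB97M-V/def2-TZVP//B3LYP-D3(BJ)/def2-SVP in the gas phase. The blind forecast of 35.0 kcal/mol for the barrier in free energy (low modes after Grimme, 1 M) above the separated molecules at ωB97M-V/def2-TZVP//B3LYP-D3(BJ)/def2-SVP in the gas phase turned out 0.8 kcal/mol too high, which counts as a hit.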